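`Br[c:6]1[cH:7][cH:5]o[cH:1]1.O=C(C(F)(F)F)[CH:3]=[CH2:9]>>O=C(C(F)(F)F)[C@@H:3]1[C@@H:5]2O[C@@H:1]([C:6](Br)=[CH:7]2)[CH2:9]1`

`N#C[c:6]1[cH:7][cH:5]o[cH:1]1.O=C(C(F)(F)F)[CH:3]=[CH2:9]>>N#C[C:6]1=[CH:7][C@H:5]2O[C@@H:1]1[CH2:9][C@@H:3]2C(=O)C(F)(F)F`

One class holds both reactions shown: taken from left to right as drawn, either one is a Diels-Alder reaction.

What stays the same in both: the left-hand partner with the trifluoroacetyl group, `O=C(C(F)(F)F)[CH:3]=[CH2:9]`, has that group on C3 and a methylene end at C9, and the same labelled atoms change their bonds. The other molecule on the left is a furan, labelled alike in both members: C1 and C5 are the two carbons bonded to the ring oxygen, C6 is bonded to C1, C7 is bonded to C5, and C6 and C7 are bonded to each other.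

The right-hand side of each member is one bridged bicyclic molecule. New on the right: C5-C3 forms, and C1-C9 forms. No bond breaks as drawn. C5-C7 drops to a single bond, C6-C1 drops to a single bond, and C3-C9 drops to a single bond. C7-C6 rises to a double bond. The product has a six-membered carbon ring, C1, C6, C7, C5, C3, C9, with the oxygen bridging C1 and C5.

The one changed group sits on C6: a bromine atom in the bromo member, `Br[c:6]1[cH:7][cH:5]o[cH:1]1`, and a cyano group in the cyano member, `N#C[c:6]1[cH:7][cH:5]o[cH:1]1`. On the right-hand side it is still on C6, in `O=C([C@H:3]1[CH2:9][C@H:1]2O[C@@H:5]1[CH:7]=[C:6]2Br)C(F)(F)F` and `N#C[C:6]1=[CH:7][C@H:5]2O[C@@H:1]1[CH2:9][C@@H:3]2C(=O)C(F)(F)F`. C6 is part of neither new bond, but it is an atom of C7-C6 and of C6-C1. It is directly next to C1, one end of a new bond, and two bonds away from C5, the end of the other.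

Both reaction energies are defined alike: the difference between the separate, relaxed molecules of the two sides, with the left-hand side subtracted; at neither level is a structure relaxed again: reactants and products stand as optimised at B3LYP-D3(BJ)/def2-SVP; only the level changes; the reaction energies stay electronic and in the gas phase; two reaction energies within 1.0 kcal/mol of each other are too close to call; otherwise the more negative one is named as the lower.

The reaction energies at M06-2X/def2-TZVP are -13.4 kcal/mol (the bromo member) and -10.4 kcal/mol (the cyano member), so that the bromo member lies 3.0 kcal/mol lower.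

At ωB97M-V/def2-TZVP the reaction energy of the bromo member is -16.5 kcal/mol and that of the cyano member -13.6 kcal/mol, so that the bromo member lies 2.9 kcal/mol lower.

The cyano member's reaction energy less the bromo member's equals the energy of an exchange on paper, in which the cyano member's reaction runs forwards and the bromo member's backwards.

As the level changes, the bromo member's reaction energy shifts by -3.1 kcal/mol, the cyano member's by -3.2 kcal/mol; the difference was +3.0 kcal/mol and becomes +2.9 kcal/mol: a change of 0.1 kcal/mol.

For 3,579 pairs from 3,823 reactions of the class, a reaction energy shifts by 2.6 kcal/mol in the median, a difference by 0.2 kcal/mol (sizes only); eight in ten differences change by 0.4 kcal/mol at most; a lower member can be named at M06-2X/def2-TZVP in 2,149 pairs: at ωB97M-V/def2-TZVP the same member is lower in 2,058, the other in none, and the call is too close in 91; this pair is part of that count.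

On a further pair from this class, estimate the difference at ωB97M-V/def2-TZVP by the one at M06-2X/def2-TZVP; eight times out of ten the two lie within 0.4 kcal/mol; the ranking is kept in 2,058 of 2,149 ranked pairs; single reaction energies are shifted at least twice as much, 2.6 kcal/mol against 0.2 kcal/mol in the median; what is measured is the change of level, not the error of either level.

The rule, applied to this pair, misses by 0.1 kcal/mol, within the 0.4 kcal/mol allowed; at M06-2X/def2-TZVP as at ωB97M-V/def2-TZVP, the lower reaction energy belongs to the bromo member.

How often such an estimate holds was counted on some computed cases of the class; for further cases it may hold less often.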